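On the left of `CC[C:5]1=[CH:1][CH2:3][N:7]=[N:4][C@@H:2]1c1ccccc1>>CC/[C:5]([CH:1]=[CH2:3])=[CH:2]/c1ccccc1.[N:7]#[N:4]`, a phenyl group sits on C2 and an ethyl group on C5, the ring atom next to it.

The step drawn here, read from left to right, is a retro-Diels-Alder loss of dinitrogen from a 3,6-dihydropyridazine to a diene.

The starting material is a single molecule built on a six-membered ring of four carbons and two nitrogens. In that ring, C3 is a methylene carbon bonded to N7, and C2 is the stereocentre of the drawing, with one hydrogen on it and a bond to N4. The right side shows two separate molecules. One is dinitrogen, made up of N4 and N7. The other is an open-chain diene that holds no nitrogen, with the chain C3, C1, C5, C2. Between the two sides, C3-N7 breaks and C2-N4 breaks, which opens the ring and releases the nitrogen pair. N4-N7 rises from a double to a triple bond. In the carbon part, C3-C1 rises to a double bond, which leaves C3 as a methylene end. C1-C5 drops to a single bond, and C5-C2 rises to a double bond. C2 is a stereocentre on the left only. On the right, the C5-C2 double bond is drawn with the phenyl group trans to the ethyl group.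

Throughout this class one molecule becomes two; both reaction energies are taken between the separate, relaxed molecules of the two sides, the reactant side's energy being taken off the product side's; geometries, harmonic frequencies and energies are all computed at B3LYP-D3(BJ)/def2-SVP in the gas phase; each species counts as an ideal gas at 1 atm, 298.15 K. In electronic energy the reaction energy is -31.8 kcal/mol, in free energy -46.6 kcal/mol: this step's correction comes to -14.8 kcal/mol. One molecule ends as two, so vibration has turned into free motion: the entropy term alone comes to -12.6 kcal/mol; the rest of the correction, -2.2 kcal/mol, is zero-point energy and thermal enthalpy. For the 8,144 computed steps of whatever class in which one molecule becomes two, the largest with 24 non-hydrogen atoms, around a median of -15.1 kcal/mol, four in five of the corrections lie from -17.1 kcal/mol to -13.3 kcal/mol; for a similar step of a class not counted here: take 15.1 kcal/mol off its electronic reaction energy; margin 2.0 kcal/mol. That margin comes from the steps counted, most of which lose a small molecule, and does not hold for every class: many steps that split a molecule take off about 18 kcal/mol. Among 345 counted steps of this class the median correction is -14.8 kcal/mol; -15.4 kcal/mol to -14.1 kcal/mol holds four in five; this step lies inside that range. Knowing the class sharpens the estimate: take 14.8 kcal/mol off the electronic reaction energy of a further step to reach the one in free energy, margin 0.7 kcal/mol (how far that range reaches from its median); a margin here is on the correction alone, not on the reaction energy's own accuracy. For this step the count of molecules alone leads to -46.9 kcal/mol, the calculation to -46.6 kcal/mol: a gap of 0.3 kcal/mol, inside the count's margin of 2.0 kcal/mol. With the class's median, -31.8 kcal/mol less 14.8 kcal/mol, the estimate for this step, -46.6 kcal/mol, meets the computed value to the tenth; on this step the class's rule is the closer of the two.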